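Which bonds change in the step `C[C:4]1(Oc2ccccc2)[CH2:7][C:5](=O)[CH2:8]1>>C[C:4](Oc1ccccc1)=[CH2:8].O=[C:5]=[CH2:7]`, and what barrier does the calculation give for it? C4 is the ring carbon that carries the substituents: it bears a methyl group and a phenoxy group, whose oxygen links it to the benzene ring, and its other two bonds go to the ring methylene carbons C7 and C8. Each of these methylene carbons is bonded on its other side to C5, the carbonyl carbon, so the reactant is a ring of four carbons in the sequence C4, C7, C5, C8, with the carbonyl oxygen outside the ring. The step drawn here, read from left to right, is a [2+2] cycloreversion of a cyclobutanone to a ketene and an alkene. Two bonds break, C7-C4 and C8-C5, and these two ring bonds share no atom. C7-C5 rises to a double bond, which gives the ketene: C5 now bears two double bonds, one to oxygen and one to C7, and C7 is a methylene end. C4-C8 rises to a double bond, which gives the alkene, with C4 bearing the methyl and phenoxy groups and C8 as its methylene end. On geometries from B3LYP-D3(BJ)/def2-SVP throughout: electronic energies in the gas phase, with barriers from the reactant at its lowest located minimum. 40.4 kcal/mol at B3LYP-D3(BJ)/def2-SVP, 48.2 kcal/mol at ωB97M-V/def2-TZVP: this step's barrier moves by +7.8 kcal/mol between the two. That move has a median of +6.2 kcal/mol in its class (53 steps computed alike) and runs from +4.2 kcal/mol to +8.8 kcal/mol in eight of ten: this step lies inside that span. For a next step of this class computed alike, add the class's median to its barrier at B3LYP-D3(BJ)/def2-SVP and allow 2.6 kcal/mol either way for the barrier at ωB97M-V/def2-TZVP: in eight of ten cases or more a counted step stayed within the allowance. Left as they are, this step's two barriers are 7.8 kcal/mol apart; after the median is added the sum, 46.6 kcal/mol, stands 1.6 kcal/mol away, within the allowance. This step is itself among the 53 steps counted.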